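`CC(=O)OC[C:2]1=[CH:8][C@H:1](C)[S:7](=O)(=O)[CH2:3]1>>CC(=O)OC[C:2](/[CH:8]=[CH:1]/C)=[CH2:3].O=[S:7]=O`

`C[C@H:1]1[CH:8]=[C:2](c2ccncc2)[CH2:3][S:7]1(=O)=O>>C/[CH:1]=[CH:8]/[C:2](c1ccncc1)=[CH2:3].O=[S:7]=O`

Each of the two reactions drawn here, read from left to right, is a cheletropic loss of sulfur dioxide from a 3-sulfolene to a diene.

The one change between the two structures is the group on C2. The acetoxymethyl member carries an acetoxymethyl group there, tied to C2 through its methylene carbon; the 4-pyridyl member carries a pyridine ring, tied to C2 directly through the ring carbon para to the nitrogen. The rest is common to both reactants: a five-membered ring of C1, C8, C2, C3 and S7. S7 is the sulfone sulfur with its two oxygens, C3 is a ring methylene, C1 is a stereocentre bearing a methyl group, and C2 and C8 share the ring double bond. In both members two bonds break, C1-S7 and C3-S7, and no bond forms between atoms that were apart. C1-C8 rises to a double bond, C2-C3 rises to a double bond, and C8-C2 drops to a single bond. The changed group stands on C2, an atom that keeps all its neighbours and has no bond to sulfur. C2 is next to C3, one of the two carbons that lose their bond to S7. The products are sulfur dioxide, which carries S7 away, and an open-chain diene with a terminal methylene at C3, the changed group still on C2, and a trans double bond between C8 and C1 that ends in the methyl group.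

A barrier means, for both members, the height above the reactant at its lowest located minimum; both media use one set of geometries, optimised in the gas phase; a gap is called only where it is larger than 1.0 kcal/mol; all barriers here are electronic energies from one level, B3LYP-D3(BJ)/def2-SVP.

The barriers in the gas phase are 16.2 kcal/mol for the acetoxymethyl member and 19.9 kcal/mol for the 4-pyridyl member: the two lie 3.7 kcal/mol apart, and the acetoxymethyl member has the lower barrier.

In a conductor-like polarizable continuum model of acetonitrile the calculation gives 18.6 kcal/mol for the acetoxymethyl member and 20.7 kcal/mol for the 4-pyridyl member; the gap is 2.1 kcal/mol, and the lower barrier is the acetoxymethyl member's.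

The barriers move by +2.4 kcal/mol for the acetoxymethyl member and by +0.8 kcal/mol for the 4-pyridyl member between the gas phase and the conductor-like model of acetonitrile: the gap (the 4-pyridyl member's barrier less the acetoxymethyl member's) goes from +3.7 kcal/mol to +2.1 kcal/mol and so moves by 1.6 kcal/mol.

Across 397 counted pairs of 293 reactions in this class, a gap moves by 0.7 kcal/mol in the median where a barrier moves by 0.9 kcal/mol (sizes alone), and by 1.5 kcal/mol or less in eight pairs of ten; among the 225 pairs with a called gap in the gas phase the order is the same in the conductor-like model of acetonitrile for 173, the other way round for 1 and too close to call for 51; this pair is one of those counted.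

If a further pair of this class is in question, what the gap is in the gas phase serves as the estimate in the conductor-like model of acetonitrile, and eight of ten stay within 1.5 kcal/mol of that; the barriers themselves move somewhat further: 0.9 kcal/mol in the median against 0.7 kcal/mol, less than twice as far; the 1.5 kcal/mol comes from the spread of the gaps' moves and says nothing of the error of the continuum model.

For this pair the gap's move is 1.6 kcal/mol: beyond the 1.5 kcal/mol that covers eight cases of ten; the pair's order holds: the acetoxymethyl member has the lower barrier in the gas phase and in the conductor-like model of acetonitrile.

How often such an estimate holds was counted on some computed cases of the class; for further cases it may hold less often.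

On the same geometries the more reliable ωB97M-V/def2-TZVP gives gas-phase barriers of 30.7 kcal/mol for the acetoxymethyl member and 32.5 kcal/mol for the 4-pyridyl member. In acetonitrile, by the same solvent shifts as above, they become 33.1 kcal/mol for the acetoxymethyl member and 33.3 kcal/mol for the 4-pyridyl member, so there the two barriers are too close to rank.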